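A: The starting structure `C[C@@:9]1(c2ccncc2)[CH2:7][C:1](=O)[O:5]1` has a four-membered ring with a carbonyl group in it. C9 carries a methyl group and a pyridyl ring, C7 is the methylene next to it, C1 is the carbonyl carbon, and O5 links C1 back to C9.

B: In what ways can that ring come apart?

A: Across the ring, in two ways. On the loss of carbon dioxide path, C7-C1 and C9-O5 break, and C7-C9 and O5-C1 each rise to a double bond. The products are `[CH2:7]=[C:9](C)c1ccncc1` and `O=[C:1]=[O:5]`. On the loss of a ketene path, C7-C9 and O5-C1 break, and C7-C1 and C9-O5 each rise to a double bond. The products are `CC(=O)c1ccncc1` and `C=C=O`. The same ring bonds are in play on both paths, with their roles swapped.

B: What would one expect from the structures alone?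

A: The forecaster reasoned that C9-O5 would stretch first on the carbon dioxide path. It thought that the methyl group and the pyridyl ring would support positive charge at C9. It expected the oxygen end to become a carboxylate-like fragment comfortable with negative charge.

B: And the ketene path?

A: The forecaster judged that neither C7-C9 nor O5-C1 would be an attractive bond to stretch first. It reasoned that a ketone with a ketene would be markedly less stable than an alkene with carbon dioxide. The forecaster expected that the loss of carbon dioxide path would have the lower barrier, by a clear margin.

B: Barriers are counted from the reactant at its lowest located minimum; unless something else is named they are given in electronic energy, in the gas phase, at ωB97M-V/def2-TZVP//B3LYP-D3(BJ)/def2-SVP. On the ranking of the two paths, the blind forecast that the loss of carbon dioxide path would have the lower barrier holds: the barrier in electronic energy above the reactant at its lowest located minimum at ωB97M-V/def2-TZVP//B3LYP-D3(BJ)/def2-SVP in the gas phase on the loss of carbon dioxide path, 39.5 kcal/mol, is lower than that on the loss of a ketene path, 55.3 kcal/mol. The blind forecast of 12.0 kcal/mol for the gap by which the loss of carbon dioxide path would lie below the other, both barriers taken in electronic energy above the reactant at its lowest located minimum at ωB97M-V/def2-TZVP//B3LYP-D3(BJ)/def2-SVP in the gas phase, came out 3.8 kcal/mol too small.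

A: What do the two saddle points look like?

B: Bond orders are Wiberg bond orders in the IAO basis and charges are IAO charges, at B3LYP-D3(BJ)/def2-SVP. The optimised structures have C7-C1 at 1.74 Å and C9-O5 at 2.21 Å at the transition state of the loss of carbon dioxide path, and C7-C9 at 2.41 Å and O5-C1 at 1.64 Å at the transition state of the loss of a ketene path. At the transition state of the loss of carbon dioxide path, C9-O5 is further along than C7-C1, and at the transition state of the loss of a ketene path, C7-C9 is further along than O5-C1.

A: How far along the path do they lie?

B: The transition state is central in both paths.

A: Then the energies, path against path.

B: The loss of carbon dioxide path is favoured over the loss of a ketene path, of the paths computed. Counted as a gap, the barrier in electronic energy above the reactant at its lowest located minimum at ωB97M-V/def2-TZVP//B3LYP-D3(BJ)/def2-SVP in the gas phase of the loss of a ketene path lies 15.8 kcal/mol above that of the loss of carbon dioxide path.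

A: What of the functional used for the geometries?

B: There the calculation has it that the barrier in electronic energy above the reactant at its lowest located minimum at B3LYP-D3(BJ)/def2-SVP in the gas phase on the loss of a ketene path, 48.6 kcal/mol, is higher than that on the loss of carbon dioxide path, 33.8 kcal/mol.

A: And the two product sides?

B: For these, the reaction energy in electronic energy between the separate, relaxed molecules of the two sides at ωB97M-V/def2-TZVP//B3LYP-D3(BJ)/def2-SVP in the gas phase on the loss of a ketene path, 27.9 kcal/mol, is higher than that on the loss of carbon dioxide path, -7.5 kcal/mol.

A: Where does the charge stand on the ring atoms at the saddle points?

B: Start with the ring oxygen: the charge on O5 at the transition state of the loss of a ketene path, -0.38 e, is more positive than that at the transition state of the loss of carbon dioxide path, -0.54 e. On the carbonyl carbon, the charge on C1 at the transition state of the loss of carbon dioxide path, 0.57 e, is more positive than that at the transition state of the loss of a ketene path, 0.46 e. On the methylene carbon, the charge on C7 at the transition state of the loss of carbon dioxide path, -0.37 e, is more positive than that at the transition state of the loss of a ketene path, -0.45 e.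

A: And the carbon with the methyl group and the pyridyl ring?

B: At that atom, the charge on C9 at the transition state of the loss of a ketene path, 0.36 e, is more positive than that at the transition state of the loss of carbon dioxide path, 0.25 e.

A: Does the charge on C9 at the transition state go along with the barrier here?

B: In this pair the lower barrier in electronic energy above the reactant at its lowest located minimum at ωB97M-V/def2-TZVP//B3LYP-D3(BJ)/def2-SVP in the gas phase goes with the less positive charge on C9 at the transition state.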